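Question: for the loss of dinitrogen from the bridged azo compound `CO[C@@H]1[C@@H](C#N)[C@H]2N=C[C@@H]1N=N2`, how high is the barrier, how long are the two breaking bonds at the transition state, and where on the way from reactant to products does that transition state lie?

The forecaster's first thought was that the azo bridge would leave as dinitrogen in a single transition state. The structures show what has to happen. In `CO[C@@H]1[C@@H](C#N)[C@@H:1]2[N:5]=[N:8][C@H:4]1[CH:2]=[N:7]2` the bridge N5 and N8 spans the two bridgehead carbons C1 and C4. C4-N8 breaks and N5-C1 breaks. The products are `CO[C@H]1C=CN=C[C@@H]1C#N` and `N#N`. In the six-membered ring that remains, the carbons bearing the methoxy group and the cyano group stay saturated.

On the position of the transition state, the forecaster reasoned that the step should be strongly downhill, because a very stable triple bond would be produced and the bicycle would be opened. It reasoned that the saturated carbons would leave the driving force somewhat smaller than in a case where the ring ends up completely unsaturated, but that the pull would still be large. From that pull the forecaster concluded that the transition state should be early, with both breaking bonds expected to be stretched only in part.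

On the two lengths, the forecaster argued that C1 would become an imine carbon next to the carbon that bears the cyano group, and that it should tolerate developing positive character poorly. C4 was expected to become an enamine-type alkene carbon next to the carbon that bears the methoxy group, and the forecaster thought that it would take up such character more easily. The forecaster therefore guessed that C4-N8 would be the longer of the two bonds at the transition state.

On the barrier, the forecaster judged that both substituents should have only a slight influence, since it saw them as one atom removed from the reacting centres. It expected the barrier to be the one it thought intrinsic to this kind of extrusion, and that the opening of the bicycle would soften it.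

Now the calculation, beginning with geometry. The reactant shows a C4-N8 distance of 1.51 Å at the reactant end of the path and an N5-C1 distance of 1.51 Å. At the saddle point the calculation gives lengths of 1.85 Å for C4-N8 and 1.80 Å for N5-C1 at the transition state. The vibration that carries the molecule across has a single imaginary frequency of 498i cm-1. Within that motion, C4-N8 makes up 55% of the stretching of the two breaking bonds in the imaginary mode, and N5-C1 makes up 45% of the stretching of the two breaking bonds in the imaginary mode.

How far the bonding has changed is the next question, and for it a convention is needed: bond orders are Wiberg bond orders in the IAO basis and charges are IAO charges, at B3LYP-D3(BJ)/def2-SVP. The calculation gives a C4-N8 bond order of 0.56 at the transition state and an N5-C1 bond order of 0.59. Expressed as progress, on average the two breaking bonds stand at 38% of their change in bond order. For the bridge itself the calculation gives an N8-N5 bond order of 2.35. In the ring it gives a C4-C2 bond order of 1.25 and a C1-N7 bond order of 1.28. As for the shape of the path, along the path the bonds change in one stage.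

The charges on the four atoms of the breaking bonds can be followed as well. For the carbon C4 the calculation gives -0.11 e on C4 at the reactant end of the path and -0.13 e on C4 at the transition state. For the carbon C1 it gives 0.05 e on C1 at the reactant end of the path and 0.05 e on C1 at the transition state.

The energies come last, and their convention is this: energies are given in free energy (low modes after Grimme, 1 atm) at ωB97X-D/def2-SVP//B3LYP-D3(BJ)/def2-SVP in the gas phase, unless something else is named, and a barrier is counted from the reactant at its lowest located minimum. The calculation gives a barrier of 9.8 kcal/mol in free energy (low modes after Grimme, 1 atm) above the reactant at its lowest located minimum at ωB97X-D/def2-SVP//B3LYP-D3(BJ)/def2-SVP in the gas phase. For the whole step it gives a reaction energy of -45.2 kcal/mol in free energy (low modes after Grimme, 1 atm) between the separate, relaxed molecules of the two sides at ωB97X-D/def2-SVP//B3LYP-D3(BJ)/def2-SVP in the gas phase.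

The verdicts can now be taken item by item. On the position: the blind forecast that the transition state would be early holds: this is an early transition state. On the bond at C4: the blind forecast of 2.05 Å for C4-N8 at the transition state came out 0.20 Å too long. On the bond at C1: the forecast of 1.95 Å for N5-C1 came out 0.15 Å too long, which counts as a hit. On the energy: the blind forecast of 22.0 kcal/mol for the barrier in free energy (low modes after Grimme, 1 atm) above the reactant at its lowest located minimum at ωB97X-D/def2-SVP//B3LYP-D3(BJ)/def2-SVP in the gas phase came out 12.2 kcal/mol too high.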